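`C[C:8](C)=[S+:5][O-:6].CC(=O)N(C)C[C:4]#[CH:3]`

Start with what stays the same in both reactions. One partner is `C[C:8](C)=[S+:5][O-:6]` each time, with its carbon C8, its sulfur S5 and its oxygen O6. The other partner is a terminal alkyne, with C4 and C3 at the triple bond and a methylene group on C4. In both reactions C8-C4 forms and O6-C3 forms, and a ring of five atoms closes: C4, C3, O6, S5 and C8. C8-S5 drops to a single bond, and C4-C3 goes from triple to double as drawn. You can follow the labels in the acetyl(methyl)amino member: `C[C:8](C)=[S+:5][O-:6].CC(=O)N(C)C[C:4]#[CH:3]>>CC(=O)N(C)C[C:4]1=[CH:3][O:6][S:5][C:8]1(C)C`.

What is changed? One group. In `[CH:3]#[C:4]CN(C)C(C)=O` the methylene carries an acetyl(methyl)amino group, and in `[CH:3]#[C:4]CC(C)(C)C` it carries a tert-butyl group. Where does that group sit? C4 is an atom that takes a new bond, the methylene is bonded to C4, and the varied group is bonded to the methylene. You are therefore looking at a change one atom removed from the reacting atoms.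

Now ask three things. Does a group in that position reach the barrier at all? Does it touch one new bond and leave the other alone? Does it alter where the step ends?

Take the barrier. Energies are given in electronic energy at ωB97M-V/def2-TZVP//B3LYP-D3(BJ)/def2-SVP in the gas phase, unless something else is named, and a barrier is counted from the separated molecules. For this pair, from the acetyl(methyl)amino member to the tert-butyl member the barrier in electronic energy above the separated molecules at ωB97M-V/def2-TZVP//B3LYP-D3(BJ)/def2-SVP in the gas phase goes up by 2.4 kcal/mol, from 23.4 kcal/mol to 25.8 kcal/mol.

Now turn to the transition states. To compare them you need a scale for how far each bond has come, and here it is this: the bond orders are of Wiberg's kind, in the IAO basis, at B3LYP-D3(BJ)/def2-SVP. C4 is the alkyne carbon bonded to the methylene. The bond to ask about next is C8-C4, and then O6-C3 at the other end of the triple bond. How do the two stand in the acetyl(methyl)amino member? C8-C4 and O6-C3 are about equally far along at the transition state of the acetyl(methyl)amino member. And in the tert-butyl member? C8-C4 and O6-C3 are about equally far along at the transition state of the tert-butyl member. Now put the two saddle points next to each other, and the two members are about the same in the C8-C4 distance, the O6-C3 distance, the share of its change in bond order that C8-C4 has made and the share of its change in bond order that O6-C3 has made, all at the transition state. Where do they stand on the path between the two sides? The transition state is early in both members.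

Where does the step end? Both products are five-membered rings, with a double bond between C4 and C3, and with S5 bonded by single bonds to O6 and C8. How do the two reaction energies compare? The reaction energy in electronic energy between the separate, relaxed molecules of the two sides at ωB97M-V/def2-TZVP//B3LYP-D3(BJ)/def2-SVP in the gas phase for the acetyl(methyl)amino member, -50.5 kcal/mol, is lower than that for the tert-butyl member, -43.4 kcal/mol.

Finally, take the barriers once more, from the method that produced the geometries: the barrier in electronic energy above the separated molecules at B3LYP-D3(BJ)/def2-SVP in the gas phase for the tert-butyl member, 15.9 kcal/mol, is higher than that for the acetyl(methyl)amino member, 12.1 kcal/mol.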